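Two bonds have to be made in `C[C:6](C)=[N+:4]=[N-:2].COC(=O)O[CH:1]=[C:7](C)C>>COC(=O)O[C@H:1]1[N:2]=[N:4][C:6](C)(C)[C:7]1(C)C`: C6-C7 and N2-C1. The drawing shows nothing broken outright: C6-N4 drops to a single bond, and C7-C1 drops to a single bond. The step drawn here, read from left to right, is a 1,3-dipolar cycloaddition of a diazo compound to an alkene.

Look at what meets what. C6 is the diazo carbon and carries two methyl groups. N2 is the end nitrogen of the diazo unit, and N4 stands between it and C6. On the alkene, C7 also carries two methyl groups, while C1 carries one hydrogen and the oxygen of the carbonate group. So the carbon end of the diazo unit joins the carbon with the two methyl groups, and the nitrogen end joins the carbon with the oxygen.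

At the saddle point the reacting atoms form a ring of five atoms. That saddle point and the minima on both sides were optimised at B3LYP-D3(BJ)/def2-SVP in the gas phase. Every other level here is a single point on those structures. How high is the barrier on these structures, and how far does the number differ from level to level?

For the energies, here the level is B3LYP-D3(BJ)/def2-SVP in the gas phase, energies are told in electronic energy and a barrier is measured from the separated molecules, save where something else is named. The optimised structures give a barrier of 14.4 kcal/mol at B3LYP-D3(BJ)/def2-SVP in the gas phase, in electronic energy, above the separated molecules. The first single point brings a barrier of 17.4 kcal/mol at B3LYP-D3(BJ)/def2-TZVP//B3LYP-D3(BJ)/def2-SVP in the gas phase, in electronic energy, above the separated molecules. The second single point brings a barrier of 24.4 kcal/mol at B3LYP/6-31G(d)//B3LYP-D3(BJ)/def2-SVP in the gas phase, in electronic energy, above the separated molecules.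

Now the whole step, from the two starting molecules to the product. The optimised structures give a reaction energy of -31.0 kcal/mol at B3LYP-D3(BJ)/def2-SVP in the gas phase, in electronic energy, between the separate, relaxed molecules of the two sides. The first single point brings a reaction energy of -26.6 kcal/mol at B3LYP-D3(BJ)/def2-TZVP//B3LYP-D3(BJ)/def2-SVP in the gas phase, in electronic energy, between the separate, relaxed molecules of the two sides. The second single point brings a reaction energy of -22.9 kcal/mol at B3LYP/6-31G(d)//B3LYP-D3(BJ)/def2-SVP in the gas phase, in electronic energy, between the separate, relaxed molecules of the two sides.

What does each single point do to the barrier, set against the level of the geometry? For the first one, in electronic energy in the gas phase, the change from B3LYP-D3(BJ)/def2-SVP to B3LYP-D3(BJ)/def2-TZVP//B3LYP-D3(BJ)/def2-SVP raises the barrier, counted from the separated molecules, by 3.0 kcal/mol. For the second one, in electronic energy in the gas phase, the change from B3LYP-D3(BJ)/def2-SVP to B3LYP/6-31G(d)//B3LYP-D3(BJ)/def2-SVP raises the barrier, counted from the separated molecules, by 10.0 kcal/mol. Outside that comparison, ωB97M-V/def2-TZVP, which benchmarks usually find more accurate, gives this step a barrier of 17.7 kcal/mol and a reaction energy of -40.1 kcal/mol on the same geometries.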